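A: One bond has to be made and one broken in `C[Si](C)(C)C[C@@H:7]([C:4]#[CH:5])[O:8][CH:9]=[CH2:2]>>C[Si](C)(C)C[CH:7]=[C:4]=[CH:5][CH2:2][CH:9]=[O:8]`: C2-C5 forms and O8-C7 breaks.

B: Where do those atoms sit in the reactant?

A: O8 is the ether oxygen. On one side it holds C7, the carbon that carries a hydrogen, the trimethylsilylmethyl group and the alkyne. On the other side it holds C9, the inner carbon of the vinyl group, and C2 is the terminal methylene carbon of that vinyl group. C4 is the inner alkyne carbon, and C5 is the terminal one, with its hydrogen.

B: So the new bond joins two terminal carbons?

A: Yes. C2 and C5 are the outer ends of the two unsaturated arms on O8. Read along the reactant, C2, C9, O8, C7, C4 and C5 make a chain of six atoms. At the saddle point these reacting atoms form a ring of six atoms.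

B: What becomes of the multiple bonds?

A: C2-C9 drops to a single bond. C9-O8 rises to a double bond, so the vinyl ether end becomes an aldehyde. C7-C4 rises to a double bond, and C4-C5 goes from triple to double, so C7, C4 and C5 make up an allene.

B: And the silicon group?

A: It stays on C7, and its own bonds are the same on both sides as drawn. C7 is a stereocentre in the reactant as drawn and an allene carbon in the product. C5, the other allene end, now holds C2 as a methylene carbon, and C9 closes the chain as the aldehyde carbon, with O8 as its carbonyl oxygen.

B: How high is the barrier for this reorganisation?

A: Energies are electronic, at B3LYP-D3(BJ)/def2-SVP; the barrier is counted from the minimum at the reactant end of the path; each number in a solvent rests on single points at the gas-phase geometries and is set against the gas phase; 0.5 kcal/mol or less counts as about the same. The calculation gives this step a barrier of 23.9 kcal/mol in the gas phase.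

B: In the conductor-like model acetonitrile raises the barrier by 0.3 kcal/mol and toluene raises it by 0.2 kcal/mol: both count as about the same as in the gas phase.

A: In SMD acetonitrile raises the barrier by 0.1 kcal/mol and toluene lowers it by 0.5 kcal/mol: both count as about the same as in the gas phase.

B: The two continuum models part most for toluene: SMD gives a barrier 0.7 kcal/mol lower than the conductor-like model.

A: The charges are IAO charges. The labelled atoms are C2, C4, C5, C7, O8 and C9 of the structures as drawn: at them C2-C5 forms, O8-C7 breaks, C9-O8 and C7-C4 rise to double bonds, C2-C9 drops to a single bond and C4-C5 goes from triple to double. At the transition state the labelled atoms bear about as much charge, signs aside, as at the reactant end of the path. Take 100 steps computed alike whose labelled atoms bear about as much charge, signs aside, at the transition state: acetonitrile in the conductor-like model lowers the barrier in 54 of them, leaves it about the same in 33 and raises it in 13; this step is among the 33 with about the same barrier; in SMD acetonitrile leaves this step's barrier about the same.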